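In `C[S@:1]([CH2:5][C:7](C(F)(F)F)=[CH2:2])=[O:9]>>C[S:1][O:9][CH2:2][C:7](C(F)(F)F)=[CH2:5]`, the bond to be made is C2-O9 and the bond to be broken is C5-S1. As drawn, from left to right, this step is a [2,3]-sigmatropic rearrangement of an allylic sulfoxide or selenoxide (the Mislow-Evans type). The reactant, `[CH2:2]=[C:7]([CH2:5][S@@:1](C)=[O:9])C(F)(F)F`, is a sulfoxide: S1 carries a methyl group, the doubly bonded oxygen O9 and the methylene carbon C5, and it is drawn with a defined configuration at sulfur. C5 links S1 to C7, the middle carbon of the allyl unit. C7 carries a trifluoromethyl group and is doubly bonded to the terminal methylene carbon C2, which has two hydrogens and no other substituent. The five reacting atoms lie along one chain, O9, S1, C5, C7, C2, with the oxygen at one end and the terminal methylene carbon at the other. The methyl group on S1 and the trifluoromethyl group on C7 stay where they are drawn, and no bond to either group changes. C2-O9 forms between the two ends of the chain, and C5-S1 breaks. S1-O9 drops to a single bond. In the allyl unit the double bond changes place: C7-C5 rises to a double bond, and C2-C7 drops to a single bond. At the saddle point the five reacting atoms form a ring. The product, `[CH2:5]=[C:7]([CH2:2][O:9][S:1]C)C(F)(F)F`, is a sulfenate ester with no stereocentre as drawn: its sulfur is bonded to two atoms, the methyl carbon and O9, the new carbon-oxygen bond makes C2 an oxygen-bearing methylene, and C5 is the new terminal methylene carbon. In this class one molecule passes through the saddle point; level, geometries and harmonic frequencies: B3LYP-D3(BJ)/def2-SVP, gas phase; both barriers count from the reactant at its lowest located minimum. The energy that vibrations keep at absolute zero, the zero-point energy, differs between starting point and saddle point: that difference is added. In electronic energy 13.3 kcal/mol, with zero-point energy 12.4 kcal/mol: this reaction's correction comes to -0.9 kcal/mol. 114 reactions counted for the class: a median correction of -0.7 kcal/mol, four in five between -1.0 kcal/mol and -0.5 kcal/mol. A margin of 0.3 kcal/mol around the electronic barrier less 0.7 kcal/mol took in at least four in five of these reactions: keep it for a further reaction. For this reaction the median correction gives 12.6 kcal/mol, the computed barrier 12.4 kcal/mol: a gap of 0.2 kcal/mol, inside the margin. B3LYP-D3(BJ)/def2-SVP puts this step's electronic barrier too low: on the same geometries ωB97M-V/def2-TZVP gives 25.1 kcal/mol.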